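Student: when a paper quotes "the barrier" of this rearrangement, which number does it mean?

Tutor: Begin with the bonds. In `N#CC[C:7]([S:2][CH2:3][CH:4]=[CH2:5])=[CH2:1]` the C1-C5 bond forms and the S2-C3 bond breaks. Between them, C1-C7 drops to a single bond while C7-S2 rises to a double bond, and C4-C5 drops to a single bond while C3-C4 rises to a double bond. That leads to `N#CC[C:7](=[S:2])[CH2:1][CH2:5][CH:4]=[CH2:3]`. The reacting atoms close a ring of six atoms at the transition state, and its shape is a chair. There is one molecule and one saddle point. How high does that saddle point lie, and how many correct figures can describe its height?

A height needs a convention, and ours is this: unless something else is named, an energy here is an electronic energy at ωB97M-V/def2-TZVP on geometries from B3LYP-D3(BJ)/def2-SVP in the gas phase, and a barrier is counted from the reactant at its lowest located minimum. On that footing the calculation finds a barrier in electronic energy above the reactant at its lowest located minimum at ωB97M-V/def2-TZVP//B3LYP-D3(BJ)/def2-SVP in the gas phase that comes to 24.9 kcal/mol.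

Now walk through the kinds of energy, one after another. With the vibrations' zero-point energy included, the result is a barrier in electronic energy with zero-point energy above the reactant at its lowest located minimum at ωB97M-V/def2-TZVP//B3LYP-D3(BJ)/def2-SVP in the gas phase that comes to 24.6 kcal/mol. The enthalpy of activation is the difference in heat content between the transition state and the starting minimum, thermal contributions included. For our molecule it appears as a barrier in enthalpy above the reactant at its lowest located minimum at ωB97M-V/def2-TZVP//B3LYP-D3(BJ)/def2-SVP in the gas phase that comes to 24.1 kcal/mol. What happens on the way to free energy? Here going from electronic energy to free energy (harmonic, 1 atm) at B3LYP-D3(BJ)/def2-SVP in the gas phase moves the barrier, counted from the reactant at its lowest located minimum, by 0.5 kcal/mol, which counts as about the same. Changing the standard state leaves us with a barrier in free energy (harmonic, 1 M) above the reactant at its lowest located minimum at ωB97M-V/def2-TZVP//B3LYP-D3(BJ)/def2-SVP in the gas phase that comes to 25.4 kcal/mol.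

Then the starting point of the count. The path from the saddle point ends on the reactant side in a minimum of its own, and counting from there the computed value is a barrier in electronic energy above the minimum at the reactant end of the path at ωB97M-V/def2-TZVP//B3LYP-D3(BJ)/def2-SVP in the gas phase that comes to 24.9 kcal/mol.

One choice remains, the treatment of the low vibrational modes, and with it the optimised structures yield a barrier in free energy (low modes after Grimme, 1 atm) above the reactant at its lowest located minimum at ωB97M-V/def2-TZVP//B3LYP-D3(BJ)/def2-SVP in the gas phase that comes to 25.3 kcal/mol.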